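`C[CH2:4][C@H:2](N)[C@@H:7](N)[CH:8]=O`

C4-C8 has to form, C7-C8 has to break and C2-C4 has to break in this step: `C[CH2:4][C@H:2](N)[C@@H:7](N)[CH:8]=O>>N/[CH:2]=[CH:7]/N.C[CH2:4][CH:8]=O`. By its class are meant the steps of two public data sets, computed anew, that share its pattern of bonds formed, broken and changed in order between the same elements. The reactant `C[CH2:4][C@H:2](N)[C@@H:7](N)[CH:8]=O` is an aldehyde with an unbranched chain of five carbon atoms and amino groups on two neighbouring carbons. C8 is the aldehyde carbon: it bears the oxygen by a double bond, has one hydrogen, and is joined to C7. C7 bears an amino group and one hydrogen and is joined to C2. C2 likewise bears an amino group and one hydrogen, and its remaining bond goes to C4. C4 is a methylene carbon that bears the methyl group at the end of the chain. C2 and C7 are both stereocentres as drawn. C4 and C8 stand at the two ends of the chain of reacting atoms and share no bond in the reactant. C4-C8 forms between them, while C7-C8 breaks and C2-C4 breaks. C7-C2 rises to a double bond. At the saddle point the reacting atoms form a ring of four atoms: C2, C4, C8 and C7. The amino groups, the methyl group, the oxygen and every hydrogen keep the bonds they have as drawn. One molecule gives two. The diaminoethene `N/[CH:2]=[CH:7]/N` has a new double bond between C2 and C7, each carbon bearing an amino group and one hydrogen, with the two amino groups drawn trans. Propanal `CCC=O` has its new bond between the methylene carbon and the aldehyde carbon. Gas phase, electronic energies, barriers from the minimum at the reactant end of the path; the geometries come from B3LYP-D3(BJ)/def2-SVP. Between M06-2X/def2-TZVP and ωB97M-V/def2-TZVP this step's barrier moves by +0.5 kcal/mol: from 72.1 kcal/mol to 72.6 kcal/mol. The 413 steps of its class computed alike show +0.6 kcal/mol in the median for that change, eight of ten between -0.9 kcal/mol and +1.7 kcal/mol: this step lies inside that span. A next step of this class computed alike: its barrier at M06-2X/def2-TZVP plus the class's median, give or take 1.5 kcal/mol, is what to expect at ωB97M-V/def2-TZVP: it held in eight of ten or more of these steps. On this step itself 72.1 kcal/mol with the median added gives 72.7 kcal/mol, 0.1 kcal/mol from the 72.6 kcal/mol at ωB97M-V/def2-TZVP: within that allowance; with nothing added the two barriers lie 0.5 kcal/mol apart; this step is one of the 413 steps counted.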